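How high is the barrier of this step, and what exactly does that number stand for?

Let us begin with the drawing: `C[C:6](C)=[N+:3]=[N-:4].C[C:1]#[C:5]C(F)F>>C[C:6]1(C)[N:3]=[N:4][C:5](C(F)F)=[C:1]1C`. C6 carries two methyl groups and is joined to N3, and N3 is joined to the terminal N4. In the other partner a triple bond joins C1 and C5. C1 carries a methyl group, and C5 carries the difluoromethyl group. Two bonds form, C6-C1 and N4-C5. The product is a five-membered ring. It holds a C1-C5 double bond and an N3-N4 double bond, the C6-N3 double bond has become a single bond, and C6 keeps both of its methyl groups.

As drawn, from left to right, this step is a 1,3-dipolar cycloaddition of a diazo compound to an alkyne.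

From the structures one would expect the two methyl groups to make C6 nucleophilic. The forecaster reasoned that C6 would seek an electron-poor alkyne carbon. It judged the alkyne only modestly activated, since a difluoromethyl group should be a weaker acceptor than an ester or a cyano group. It expected the methyl groups on C6 and C1 to hinder the carbon-carbon bond being made. For the energy of the whole step, the forecaster reasoned that two pi bonds would be traded for two sigma bonds. It expected the quaternary carbon and the lost delocalization of the dipole to temper the energy released.

Now for the number itself. Keep in mind that one saddle point can carry several numbers, each correct for its own convention. Here the level is ωB97M-V/def2-TZVP//B3LYP-D3(BJ)/def2-SVP in the gas phase, energies are told in electronic energy and a barrier is measured from the complex of the two partners, save where something else is named.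

For this saddle point the calculation finds a barrier that comes to 16.0 kcal/mol above the complex of the two partners, in electronic energy at ωB97M-V/def2-TZVP//B3LYP-D3(BJ)/def2-SVP in the gas phase.

The blind forecast of 18.0 kcal/mol for the barrier in electronic energy above the complex of the two partners at ωB97M-V/def2-TZVP//B3LYP-D3(BJ)/def2-SVP in the gas phase lies 2.0 kcal/mol over the calculated value and counts as a hit.

Your question has a second layer, the method: level after level on the same structures (the saddle point and the minima on both sides, from B3LYP-D3(BJ)/def2-SVP), the barrier in electronic energy above the complex of the two partners in the gas phase reads 15.7 kcal/mol at B3LYP-D3(BJ)/def2-SVP, 15.4 kcal/mol at B3LYP-D3(BJ)/def2-TZVP, 16.2 kcal/mol at M06-2X/6-311+G(d,p), 16.7 kcal/mol at M06-2X/6-31G(d) and 16.0 kcal/mol at ωB97M-V/def2-TZVP.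

Each of these values can be set beside the one from the level that supplied the geometries. Set against B3LYP-D3(BJ)/def2-SVP, B3LYP-D3(BJ)/def2-TZVP//B3LYP-D3(BJ)/def2-SVP moves the barrier, counted from the complex of the two partners, by 0.3 kcal/mol: the two values count as about the same; both barriers are in electronic energy in the gas phase. Next, set against B3LYP-D3(BJ)/def2-SVP, M06-2X/6-311+G(d,p)//B3LYP-D3(BJ)/def2-SVP moves the barrier, counted from the complex of the two partners, by 0.5 kcal/mol: the two values count as about the same; both barriers are in electronic energy in the gas phase. Likewise, set against B3LYP-D3(BJ)/def2-SVP, M06-2X/6-31G(d)//B3LYP-D3(BJ)/def2-SVP moves the barrier, counted from the complex of the two partners, by 1.0 kcal/mol: the two values count as about the same; both barriers are in electronic energy in the gas phase.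

The medium comes last, with two continuum models for each of two solvents. Acetonitrile goes first: going from the gas phase to a conductor-like polarizable continuum model of acetonitrile at B3LYP-D3(BJ)/def2-SVP, in electronic energy, moves the barrier, counted from the complex of the two partners, by 0.8 kcal/mol: the two values count as about the same. Its second model belongs beside it: going from the gas phase to the SMD (solvation model based on density) continuum model of acetonitrile at B3LYP-D3(BJ)/def2-SVP, in electronic energy, moves the barrier, counted from the complex of the two partners, by 0.8 kcal/mol: the two values count as about the same. Toluene comes next: going from the gas phase to a conductor-like polarizable continuum model of toluene at B3LYP-D3(BJ)/def2-SVP, in electronic energy, moves the barrier, counted from the complex of the two partners, by 0.4 kcal/mol: the two values count as about the same. The pair closes with this: going from the gas phase to the SMD (solvation model based on density) continuum model of toluene at B3LYP-D3(BJ)/def2-SVP, in electronic energy, moves the barrier, counted from the complex of the two partners, by 0.1 kcal/mol: the two values count as about the same.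

That leaves the place where the step leads, the ring itself.

The path shows a -51.6 kcal/mol reaction energy between the minima at the two ends of the path, in electronic energy at B3LYP-D3(BJ)/def2-SVP in the gas phase.

It also shows a -57.5 kcal/mol reaction energy between the minima at the two ends of the path, in electronic energy at ωB97M-V/def2-TZVP//B3LYP-D3(BJ)/def2-SVP in the gas phase.

The blind forecast of -50.0 kcal/mol for the reaction energy in electronic energy between the minima at the two ends of the path at ωB97M-V/def2-TZVP//B3LYP-D3(BJ)/def2-SVP in the gas phase lies 7.5 kcal/mol over the calculated value.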